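A: Take `CC[C@@:7]1(c2ccc(F)cc2)[CH2:1][C:2](=O)[O:9]1>>CC[C:7](c1ccc(F)cc1)=[O:9].O=[C:2]=[CH2:1]`: two bonds have to break, C1-C7 and O9-C2, and no bond forms between atoms that were apart.

B: So the ring falls into two molecules?

A: Yes. The reactant is a beta-lactone, a four-membered ring of C7, C1, C2 and O9. Cutting it at those two bonds leaves C7 and O9 in one molecule, and C1 and C2 in the other.

B: What does each fragment carry away?

A: C7 keeps the ethyl group and the fluorophenyl group, and O9 stays on it, so C7-O9 rises to a double bond and `CCC(=O)c1ccc(F)cc1` is the aryl ketone. C2 keeps its carbonyl oxygen and C1 is a methylene end, so C1-C2 rises to a double bond and `C=C=O` is ketene.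

B: C7 is a stereocentre as drawn. What becomes of it?

A: In the ring it bears four different substituents. The drawn ketone has no stereocentre at C7, which bears the ethyl group, the fluorophenyl group and O9 alone.

B: How do the four ring bonds divide up?

A: The two that break share no atom. The two that stay, C1-C2 and C7-O9, are the two that gain double-bond character.

B: And all of that belongs to one step?

A: All four changes belong to this one step, with one saddle point between the ring and the two molecules.

B: How high is that saddle point?

A: Energies are electronic, at B3LYP-D3(BJ)/def2-SVP; the barrier is counted from the minimum at the reactant end of the path; each number in a solvent rests on single points at the gas-phase geometries and is set against the gas phase; 0.5 kcal/mol or less counts as about the same. The calculation assigns this ring cleavage a barrier of 47.5 kcal/mol in the gas phase.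

B: With the conductor-like model, acetonitrile lowers the barrier by 0.3 kcal/mol; toluene lowers it by 0.1 kcal/mol: both count as about the same as in the gas phase.

A: With SMD, acetonitrile raises the barrier by 0.1 kcal/mol; toluene raises it by 0.4 kcal/mol: both count as about the same as in the gas phase.

B: The conductor-like model and SMD lie within 0.5 kcal/mol of each other in the barrier, for each solvent.

A: Charges are IAO charges.

B: The labelled atoms are C1, the ring methylene carbon; C2, the carbonyl carbon; C7, the ring carbon with the ethyl and fluorophenyl groups; and O9, the ring oxygen; at them C1-C7 and O9-C2 break, and C1-C2 and C7-O9 each rise to a double bond.

A: Signs aside, the labelled atoms bear 0.17 e more charge at the transition state than at the reactant end of the path. Of every 100 steps computed alike whose labelled atoms bear over 0.10 e more charge, signs aside, at the transition state, acetonitrile in the conductor-like model lowers the barrier in 62, leaves it about the same in 21 and raises it in 17: this step is one of the 21 with about the same barrier; in SMD acetonitrile leaves this step's barrier about the same.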